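`N#C[C:6]1=[CH:4][CH2:10][S:9](=O)(=O)[CH2:1][CH:3]=[CH:2]1>>N#C/[C:6]([CH:4]=[CH2:10])=[CH:2]/[CH:3]=[CH2:1].O=[S:9]=O`

`O=[N+]([O-])[C:6]1=[CH:4][CH2:10][S:9](=O)(=O)[CH2:1][CH:3]=[CH:2]1>>O=[N+]([O-])/[C:6]([CH:4]=[CH2:10])=[CH:2]/[CH:3]=[CH2:1].O=[S:9]=O`

One class holds both reactions shown: taken from left to right as drawn, either one is a cheletropic loss of sulfur dioxide from a 2,7-dihydrothiepine 1,1-dioxide to a hexa-1,3,5-triene whose middle double bond is cis along the chain.

The single change between the two structures: the cyano member has a cyano group on C6, the nitro member a nitro group on C6. On the left of each arrow stands one molecule, a seven-membered ring of C6, C4, C10, S9, C1, C3 and C2, with two oxygens on S9. On the right stand two molecules: an open chain of six carbons, running C10, C4, C6, C2, C3, C1, and sulfur dioxide, which holds S9 and its two oxygens. The bond changes are common to both members. C10-S9 and C1-S9 are lost, and S9 has no bond to carbon on the right. C10-C4, C6-C2 and C3-C1 each rise to a double bond. C4-C6 and C2-C3 each drop to a single bond. On both sides the group stands directly on C6, an atom with two changing bonds, C4-C6 and C6-C2. C6 has no bond to S9: in the ring, C4 and C10 lie between them one way round, C2, C3 and C1 the other. On the right, C6 is an inner carbon of the chain, at one end of its middle double bond.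

The four reaction energies are electronic energies, computed at B3LYP-D3(BJ)/def2-SVP; two reaction energies within 1.0 kcal/mol of each other are too close to call; otherwise the more negative one is named as the lower; for both members the reaction energy is taken between the separate, relaxed molecules of the two sides, right-hand side less left-hand side; in the solvent model no structure is relaxed again: reactants and products stand as optimised in the gas phase.

In the gas phase, 8.8 kcal/mol is computed as the reaction energy of the cyano member, 12.0 kcal/mol as that of the nitro member: the cyano member is lower in reaction energy by 3.2 kcal/mol.

For the reaction energy in a conductor-like polarizable continuum model of toluene the calculation returns 10.4 kcal/mol for the cyano member and 13.6 kcal/mol for the nitro member: a difference of 3.2 kcal/mol, and the cyano member lies lower.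

On paper, the nitro member's reaction forwards and the cyano member's backwards add up to an exchange, whose energy is the nitro member's reaction energy less the cyano member's.

Putting the conductor-like model of toluene in place of the gas phase shifts the cyano member's reaction energy by +1.6 kcal/mol and the nitro member's by +1.6 kcal/mol: the difference stays at +3.2 kcal/mol, the same to the tenth.

The count for this class covers 128 pairs built from 92 reactions: this change of medium shifts a reaction energy by 1.6 kcal/mol and the difference within a pair by 0.2 kcal/mol, median sizes; in eight pairs out of ten the difference changes by at most 0.4 kcal/mol; a lower member can be named in the gas phase in 82 pairs: in the conductor-like model of toluene the same member is lower in 75, the other in none, and the call is too close in 7; this pair was itself counted.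

Given a further pair from this class, take the difference in the conductor-like model of toluene to be its value in the gas phase: within 0.4 kcal/mol of that value eight times out of ten; the ranking is kept in 75 of 82 ranked pairs; one reaction energy alone shifts by 1.6 kcal/mol in the median, at least double the 0.2 kcal/mol of a difference; the accuracy of the continuum model is not what these counts test.

In this pair the difference is the same to the tenth at both settings, within the rule's 0.4 kcal/mol; in the gas phase as in the conductor-like model of toluene, the lower reaction energy belongs to the cyano member.

How often such an estimate holds was counted on some computed cases of the class; for further cases it may hold less often.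

The gas-phase reaction energies are better taken from ωB97M-V/def2-TZVP, which on the same geometries gives +17.0 kcal/mol for the cyano member and +21.0 kcal/mol for the nitro member.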